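`C1CCC(/[CH:8]=[CH:2]/[O:4][CH2:5][C:9]#[CH:7])C1>>C1CCC([C@H:8]([CH:7]=[C:9]=[CH2:5])[CH:2]=[O:4])C1`

`CCOC(=O)/[CH:8]=[CH:2]/[O:4][CH2:5][C:9]#[CH:7]>>CCOC(=O)[C@H:8]([CH:7]=[C:9]=[CH2:5])[CH:2]=[O:4]`

As drawn, from left to right, either reaction is a propargyl Claisen-type [3,3]-sigmatropic rearrangement to an allene.

The two reactants differ in a single group, the one on C8: a five-membered carbon ring, attached through one of its ring carbons, in the cyclopentyl member, and an ethyl ester, attached through its carbonyl carbon, in the ethoxycarbonyl member. Each reactant is an ether of propargyl alcohol and an enol: O4 is bonded to C2 of the alkene C8-C2, drawn trans, and to the methylene carbon C5, which carries the alkyne C9-C7 with its terminal hydrogen on C7. In both members a new bond C8-C7 forms, at the very atom that bears the varied group, and O4-C5 breaks. The other bonds of the chain change their drawn order in the same step: C2-O4 rises to a double bond, C8-C2 drops to a single bond, C5-C9 rises to a double bond, and C9-C7, drawn triple in the reactant, is drawn double in the product. Each product is an aldehyde with C2 as its carbonyl carbon and O4 as its oxygen. C8, a stereocentre in the product, carries the aldehyde carbon, a hydrogen, the varied group and an allene running from C7 through C9 to the methylene end C5.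

Both members' barriers are counted from the reactant at its lowest located minimum; the kind of energy and the medium stay the same throughout: electronic energy, in the gas phase; no lower barrier is named where the two lie within 1.0 kcal/mol; one set of geometries, from B3LYP-D3(BJ)/def2-SVP, serves both levels.

At B3LYP/def2-SVP the barrier is 29.4 kcal/mol for the cyclopentyl member and 32.6 kcal/mol for the ethoxycarbonyl member; between the two lies a gap of 3.2 kcal/mol, the cyclopentyl member being the lower.

For the cyclopentyl member the barrier at B3LYP-D3(BJ)/def2-SVP is 26.4 kcal/mol, for the ethoxycarbonyl member it is 30.2 kcal/mol; between the two lies a gap of 3.8 kcal/mol, the cyclopentyl member being the lower.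

Going from B3LYP/def2-SVP to B3LYP-D3(BJ)/def2-SVP, the barrier of the cyclopentyl member moves by -3.0 kcal/mol, that of the ethoxycarbonyl member by -2.4 kcal/mol; with its sign, as the ethoxycarbonyl member's barrier less the cyclopentyl member's, the gap reads +3.2 kcal/mol and then +3.8 kcal/mol: a move of 0.6 kcal/mol.

For the 79 pairs counted in this class, which 54 reactions make up, barriers move by 2.8 kcal/mol in the median, gaps by 0.6 kcal/mol, each taken without its sign; in eight of ten pairs the gap moves by 0.9 kcal/mol at most; the order that is called at B3LYP/def2-SVP, in 65 pairs, stands at B3LYP-D3(BJ)/def2-SVP in 59, is turned round in none and is too close to call in 6; this pair is one of those counted.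

When a further pair of the class is taken up, the gap at B3LYP/def2-SVP stands for the gap at B3LYP-D3(BJ)/def2-SVP, give or take 0.9 kcal/mol in eight cases of ten; against a gap's 0.6 kcal/mol, a barrier's own median move is 2.8 kcal/mol: twice as much or more; what is counted is how the change of level carries through a pair, not the error of either level.

Worked on this pair: a move of 0.6 kcal/mol, within the 0.9 kcal/mol that eight of ten keep; and the order stands: the lower barrier is the cyclopentyl member's at B3LYP/def2-SVP and at B3LYP-D3(BJ)/def2-SVP.

How often such an estimate holds was counted on some computed cases of the class; for further cases it may hold less often.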